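`CN(C)c1ccc([C:4]2=[CH:9][CH2:5][CH2:2]2)cc1`

The bonds at stake are C5-C2, C5-C9, C4-C2 and C9-C4, in the step `CN(C)c1ccc([C:4]2=[CH:9][CH2:5][CH2:2]2)cc1>>CN(C)c1ccc([C:4]([CH:9]=[CH2:5])=[CH2:2])cc1`. As drawn, from left to right, this step is an electrocyclic ring opening of a cyclobutene.

The reactant, `CN(C)c1ccc([C:4]2=[CH:9][CH2:5][CH2:2]2)cc1`, is a cyclobutene that carries an aryl group on one of its two alkene carbons. Its ring is made of four carbon atoms. C4 and C9 are joined by the double bond, C9 is bonded to C5, C5 is bonded to C2, and C2 is bonded back to C4. C4 bears no hydrogen: its third neighbour is a carbon of the benzene ring. C9 bears one hydrogen, and C5 and C2 are methylene groups with two hydrogens each. The benzene ring has a dimethylamino group para to C4, with two methyl groups on its nitrogen. Neither the benzene ring nor the dimethylamino group has a bond on the list of changes.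

Four bonds of the cyclobutene ring are involved, and all four are ring bonds. C5-C2, the single bond between the two methylene carbons, breaks. C5-C9 rises to a double bond. C4-C2 rises to a double bond. C9-C4 drops to a single bond. No hydrogen changes its carbon, and no pair of unbonded atoms becomes bonded.

In the product, `[CH2:5]=[CH:9][C:4](=[CH2:2])c1ccc(N(C)C)cc1`, the four-membered ring is gone and a diene stands in its place. C2 and C5 are terminal methylene ends, C9 bears its one hydrogen, and C4 bears the aryl group on an inner carbon of the diene.

Both barriers are electronic energies in the gas phase, counted from the reactant at its lowest located minimum, on geometries from B3LYP-D3(BJ)/def2-SVP. Between B3LYP-D3(BJ)/def2-SVP and ωB97M-V/def2-TZVP this step's barrier moves by +1.6 kcal/mol: from 35.5 kcal/mol to 37.1 kcal/mol. Of its class 208 steps are computed alike: for them that move has a median of +3.4 kcal/mol, and eight of ten lie between +1.7 kcal/mol and +4.7 kcal/mol: this step lies under the lower end of that span. The barrier at B3LYP-D3(BJ)/def2-SVP with the class's median added came within 1.7 kcal/mol of the barrier at ωB97M-V/def2-TZVP in eight of ten or more of these steps: allow for as much on a next step of the class. Tried on this step: 38.9 kcal/mol expected, 37.1 kcal/mol found at ωB97M-V/def2-TZVP: off by 1.8 kcal/mol, outside the allowance.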